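Which bonds change in `O=[c:7]1[o:1][c:5](-c2cccc(-c3ccccc3F)c2)[n:2][s:3]1>>O=[C:7]=[O:1].Fc1ccccc1-c1cccc([C:5]#[N+:2][S-:3])c1`, what barrier does this step have, and what do I allow for on a next step of its kind?

Two bonds have to break, C5-O1 and S3-C7, and no bond has to be made between atoms that start apart. As drawn, from left to right, this step is a loss of carbon dioxide from a 1,3,4-oxathiazol-2-one to a nitrile sulfide.

Start with the reactant. Its ring has five members: O1, C5, N2, S3 and C7, joined in that order, with C7 bonded back to O1. C7 is the carbonyl carbon: it bears an exocyclic oxygen, which carries no label, and its ring neighbours are O1 and S3. C5 lies between O1 and N2 and is the one ring atom with a substituent. That substituent is a phenyl ring, and meta to C5 on this phenyl ring stands another phenyl ring, which has a fluorine ortho to the bond between the two rings. N2 and S3 bear nothing beyond their ring neighbours.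

Breaking C5-O1 and S3-C7 opens the ring at two places and divides it into two fragments. One fragment is C7 with its exocyclic oxygen and O1. C7-O1 rises to a double bond, and this fragment is carbon dioxide, `O=C=O`. The other fragment is the nitrile sulfide `Fc1ccccc1-c1cccc([C:5]#[N+:2][S-:3])c1`, an open chain of C5, N2 and S3. In it, C5-N2 is a triple bond, C5 bears the aryl group, N2 carries a formal positive charge, and S3, bonded to nitrogen alone, carries a formal negative charge.

Electronic energies in the gas phase, barriers from the reactant at its lowest located minimum; both levels on geometries from B3LYP-D3(BJ)/def2-SVP.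

The barrier of this step: 33.6 kcal/mol at B3LYP-D3(BJ)/def2-SVP; 32.9 kcal/mol at B3LYP-D3(BJ)/def2-TZVP; the move, -0.7 kcal/mol.

That move has a median of -0.6 kcal/mol in its class (97 steps computed alike) and runs from -0.8 kcal/mol to -0.3 kcal/mol in eight of ten: this step lies inside that span.

A next step of this class computed alike: its barrier at B3LYP-D3(BJ)/def2-SVP plus the class's median, give or take 0.3 kcal/mol, is what to expect at B3LYP-D3(BJ)/def2-TZVP: it held in eight of ten or more of these steps.

On this step itself 33.6 kcal/mol with the median added gives 33.0 kcal/mol, 0.1 kcal/mol from the 32.9 kcal/mol at B3LYP-D3(BJ)/def2-TZVP: within that allowance. With the geometries unchanged, a better level, ωB97M-V/def2-TZVP, gives this step a barrier of 41.1 kcal/mol.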